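How high is the barrier of this silyl shift at each level of theory we have for its saddle point?

Let us start with the bonds in `c1cncc([C:4]2=[CH:7][CH:5]=[CH:8][C@@H:6]2[SiH3:9])c1>>c1cncc([C:4]2=[CH:6][C@@H:8]([SiH3:9])[CH:5]=[CH:7]2)c1`: Si9-C8 has to form and Si9-C6 has to break. Read the drawing atom by atom. On the left, the five-membered ring carries the silyl group on C6. C4, one neighbour of C6, carries the pyridyl group, and C8 is the neighbour on the other side. On the right, the silyl group stands on C8 and the pyridyl group is still on C4. The double bonds of the ring rearrange as well: C6-C4 and C5-C7 rise to double bonds, while C8-C5 and C7-C4 drop to single bonds. The step drawn here, read from left to right, is a [1,5]-sigmatropic shift of a silyl group around a cyclopentadiene ring.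

The calculation located the saddle point and the minima on both sides at B3LYP-D3(BJ)/def2-SVP. That level is the geometry's own, and every other level we come to is a single point on those structures. Three questions are open. How high is the barrier at the geometry's own level? What number does each other level give? And what does each give for the reaction energy?

What follows is electronic energy at B3LYP-D3(BJ)/def2-SVP in the gas phase wherever nothing else is named, with each barrier counted from the reactant at its lowest located minimum. For this shift the calculation has a 14.7 kcal/mol barrier in electronic energy above the reactant at its lowest located minimum at B3LYP-D3(BJ)/def2-SVP in the gas phase. Beside that barrier stands a reaction energy in electronic energy between the reactant and the product, each at its lowest located minimum at B3LYP-D3(BJ)/def2-SVP in the gas phase that comes to 1.7 kcal/mol.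

What happens if only the basis set changes? That level gives a 14.6 kcal/mol barrier in electronic energy above the reactant at its lowest located minimum at B3LYP-D3(BJ)/6-31G(d)//B3LYP-D3(BJ)/def2-SVP in the gas phase, and in electronic energy in the gas phase, the change from B3LYP-D3(BJ)/def2-SVP to B3LYP-D3(BJ)/6-31G(d)//B3LYP-D3(BJ)/def2-SVP moves the barrier, counted from the reactant at its lowest located minimum, by 0.1 kcal/mol, which counts as about the same. Its companion is a reaction energy in electronic energy between the reactant and the product, each at its lowest located minimum at B3LYP-D3(BJ)/6-31G(d)//B3LYP-D3(BJ)/def2-SVP in the gas phase that comes to 1.4 kcal/mol.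

Now keep the basis set of the starting level and change the functional. This brings a 12.0 kcal/mol barrier in electronic energy above the reactant at its lowest located minimum at PBE0-D3(BJ)/def2-SVP//B3LYP-D3(BJ)/def2-SVP in the gas phase, and in electronic energy in the gas phase, the change from B3LYP-D3(BJ)/def2-SVP to PBE0-D3(BJ)/def2-SVP//B3LYP-D3(BJ)/def2-SVP lowers the barrier, counted from the reactant at its lowest located minimum, by 2.7 kcal/mol. For the overall step there is a reaction energy in electronic energy between the reactant and the product, each at its lowest located minimum at PBE0-D3(BJ)/def2-SVP//B3LYP-D3(BJ)/def2-SVP in the gas phase that comes to 1.5 kcal/mol.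

What about a level with a different functional and a different basis set at once? Here we meet a 12.4 kcal/mol barrier in electronic energy above the reactant at its lowest located minimum at M06-2X/6-311+G(d,p)//B3LYP-D3(BJ)/def2-SVP in the gas phase, and in electronic energy in the gas phase, the change from B3LYP-D3(BJ)/def2-SVP to M06-2X/6-311+G(d,p)//B3LYP-D3(BJ)/def2-SVP lowers the barrier, counted from the reactant at its lowest located minimum, by 2.3 kcal/mol. The overall step comes with a reaction energy in electronic energy between the reactant and the product, each at its lowest located minimum at M06-2X/6-311+G(d,p)//B3LYP-D3(BJ)/def2-SVP in the gas phase that comes to 1.1 kcal/mol.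

The remaining two levels share one basis set, so take them as a pair. The first of them yields a 13.4 kcal/mol barrier in electronic energy above the reactant at its lowest located minimum at ωB97X-D/def2-TZVP//B3LYP-D3(BJ)/def2-SVP in the gas phase, and in electronic energy in the gas phase, the change from B3LYP-D3(BJ)/def2-SVP to ωB97X-D/def2-TZVP//B3LYP-D3(BJ)/def2-SVP lowers the barrier, counted from the reactant at its lowest located minimum, by 1.3 kcal/mol. Its partner for the overall step is a reaction energy in electronic energy between the reactant and the product, each at its lowest located minimum at ωB97X-D/def2-TZVP//B3LYP-D3(BJ)/def2-SVP in the gas phase that comes to 0.7 kcal/mol.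

The second of the pair yields a 12.5 kcal/mol barrier in electronic energy above the reactant at its lowest located minimum at ωB97M-V/def2-TZVP//B3LYP-D3(BJ)/def2-SVP in the gas phase, and in electronic energy in the gas phase, the change from B3LYP-D3(BJ)/def2-SVP to ωB97M-V/def2-TZVP//B3LYP-D3(BJ)/def2-SVP lowers the barrier, counted from the reactant at its lowest located minimum, by 2.2 kcal/mol. Our list closes with a reaction energy in electronic energy between the reactant and the product, each at its lowest located minimum at ωB97M-V/def2-TZVP//B3LYP-D3(BJ)/def2-SVP in the gas phase that comes to 0.6 kcal/mol.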